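The forecaster's first thought on seeing the structures was that the cyano group should hop from one nitrogen to the other while a small ring closes. Let me lay that out for myself.

I start from `[H]/N=[C:3](/C[NH:7][C:1]#N)[N:9](C)C`. N7 carries the cyano carbon C1. C3 is the amidine carbon, and it carries the dimethylamino nitrogen N9. One methylene group links C3 and N7. The products are `[H]/N=[C:3]1/C[NH:7]1` and `C[N:9](C)[C:1]#N`. I read the changes off the drawing. N9-C1 forms. N7-C3 forms. N7-C1 breaks. N9-C3 breaks. The product ring has three atoms as drawn. The reacting atoms N7, C1, N9 and C3 form a ring of four atoms.

Now the forecaster's reasoning. The forecaster pictured all four bonds changing in one cyclic motion. It reasoned that C3 should be a poor electrophile, in the mistaken belief that two nitrogen donors already feed it; only N9 does, while the imine nitrogen withdraws electron density. It thought N7 would be a weak nucleophile, because its lone pair should be spread into the nitrile. The forecaster concluded that the barrier should sit where four-centre rearrangements of this kind were thought to sit. The forecaster assumed that the products would lie above the reactant, so it expected a transition state that looks like them. For the geometry, the forecaster expected N9 to be shared about evenly between C1 and C3. It guessed the same length for the forming N9-C1 contact and for the stretched N9-C3 bond. It judged that bonding to C1 would be a little more developed than the loss from C3, and that this should make the saddle point late.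

I turn to the calculation, geometry to begin with. N9-C1 is my opening question. The optimised saddle point has N9-C1 measuring 1.50 Å at the transition state. On this length, the forecast of 1.95 Å for N9-C1 came out 0.45 Å too long. Next I look at the amidine bond, which starts as N9-C3 measuring 1.38 Å at the reactant end of the path. At the top of the path I find N9-C3 measuring 1.98 Å at the transition state. The forecast of 1.95 Å for N9-C3 came out 0.03 Å too short, which counts as a hit. The other two bonds of the four-atom ring complete the frame: N7-C3 at the transition state, 1.64 Å, is longer than N9-C1, 1.50 Å, and N7-C1 at the transition state, 1.61 Å, is shorter than N9-C3, 1.98 Å.

How high is the climb? A convention is needed here: the level is ωB97M-V/def2-TZVP//B3LYP-D3(BJ)/def2-SVP in the gas phase and the energies are given in electronic energy, unless something else is named; a barrier is counted from the minimum at the reactant end of the path. The computed path has a barrier in electronic energy above the minimum at the reactant end of the path at ωB97M-V/def2-TZVP//B3LYP-D3(BJ)/def2-SVP in the gas phase that comes to 95.7 kcal/mol. Set against that number, the blind forecast of 52.0 kcal/mol for the barrier in electronic energy above the minimum at the reactant end of the path at ωB97M-V/def2-TZVP//B3LYP-D3(BJ)/def2-SVP in the gas phase came out 43.7 kcal/mol too low.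

How far along is the saddle point? One more convention: charges are IAO charges and bond orders are Wiberg bond orders in the IAO basis, at B3LYP-D3(BJ)/def2-SVP. In the calculation, N9-C1 has made 67% of its change in bond order at the transition state, and N9-C3 has made 68% of its change in bond order. For the bonds at N7, N7-C3 has made 58% of its change in bond order, and N7-C1 has made 45% of its change in bond order. On average the four forming and breaking bonds stand at 59% of their change in bond order. As for the position of the saddle point, the blind forecast that the transition state would be late does not hold: the saddle point is central.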